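`COC(=O)[N+:7](=[O:3])[O-:8].CO[CH:2]=[CH2:1]`

Bonds to make: O3-C1 and O8-C2, two new carbon-oxygen bonds. Bonds to break outright: none. C1-C2 drops to a single bond, and O3-N7 drops to a single bond. N7-O8 is drawn single on both sides of the arrow, so I give it no word of change here. Whole reaction for reference: `COC(=O)[N+:7](=[O:3])[O-:8].CO[CH:2]=[CH2:1]>>COC(=O)[N:7]1[O:3][CH2:1][C@H:2](OC)[O:8]1`.

Now the structures, atom by atom. The first reactant, `COC(=O)[N+:7](=[O:3])[O-:8]`, has N7 bonded to the carbonyl carbon of a methoxycarbonyl group and to the two oxygens O3 and O8. As drawn, O3 is doubly bonded to N7, O8 carries the formal negative charge and N7 the formal positive one. The vinyl ether `CO[CH:2]=[CH2:1]` has its double bond between C1 and C2. C2 bears the methoxy group, and C1 is a methylene end.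

O3 goes to C1 and O8 goes to C2, so a ring closes. In the product, `COC(=O)[N:7]1[O:3][CH2:1][C@H:2](OC)[O:8]1`, the ring has five atoms, in the order N7, O3, C1, C2, O8. N7 sits between the two oxygens and keeps the methoxycarbonyl group, C2 keeps its methoxy group and now carries O8 as well, and C1 is a ring methylene. The formal charges are gone. The transition state is exo, and its reacting atoms form a ring of five atoms.

What I want to know: where on the path does the transition state lie, and how high is it? Is there anything in between the two ends, or does one passage carry the reactants to the ring? And do O3-C1 and O8-C2 change together or one after the other?

Two conventions to pin down for these notes. Bond orders are Wiberg bond orders in the IAO basis. The level is B3LYP-D3(BJ)/def2-SVP in the gas phase and the energies are given in electronic energy, unless something else is named; a barrier is counted from the complex of the two partners.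

Now along the path, from the reactant end. The thing to look at is the pair of gaps between the two oxygens and the two carbons of the double bond: at 2% of the stretch of the path in which the bonds change the electronic energy at B3LYP-D3(BJ)/def2-SVP in the gas phase is 13.0 kcal/mol above the complex of the two partners, with O3-C1 at 2.52 Å (bond order 0.06), O8-C2 at 2.53 Å (0.05).

Next, the top of the climb, and where it sits. The transition state lies at 52% of the stretch of the path in which the bonds change, and judged by how far the bond changes have come, the transition state is central. As for its height, the calculation places the saddle point at a barrier in electronic energy above the complex of the two partners at B3LYP-D3(BJ)/def2-SVP in the gas phase that comes to 26.2 kcal/mol. Beside it stands a barrier in electronic energy above the complex of the two partners at ωB97M-V/def2-TZVP//B3LYP-D3(BJ)/def2-SVP in the gas phase that comes to 29.6 kcal/mol.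

Past the top, on toward the ring, the same two gaps are the ones to read again, along with the energy: at 76% of the stretch of the path in which the bonds change the electronic energy at B3LYP-D3(BJ)/def2-SVP in the gas phase is 16.5 kcal/mol above the complex of the two partners, with O3-C1 at 1.65 Å (bond order 0.80), O8-C2 at 1.85 Å (0.61).

Is there a resting place anywhere along the way? The path has a single stage.

Last question: in what sequence do the two new bonds change? O3-C1 is half changed at 53% of the stretch of the path in which the bonds change, and O8-C2 is half changed at 60% of that stretch.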